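`C[N:8]([CH2:6][CH:4]=[CH2:5])[C:2](C#N)=[CH2:3]`

One bond has to be made and one has to be broken: C3-C5 forms, N8-C6 breaks. Everything else is a reshuffling of double bonds around them. The starting material is `C[N:8]([CH2:6][CH:4]=[CH2:5])[C:2](C#N)=[CH2:3]`. Its nitrogen N8 carries three things: a methyl group, an allyl group attached through C6, and a vinyl carbon C2 that also bears the cyano group and is double-bonded to the methylene end C3. The product is `C/[N:8]=[C:2](\C#N)[CH2:3][CH2:5][CH:4]=[CH2:6]`. There the allyl unit has left nitrogen and is attached through its other end, C5, to C3.

Reading the two drawings side by side gives the remaining changes. C2-N8 rises to a double bond, and C6-C4 rises to a double bond. C3-C2 drops to a single bond, and C4-C5 drops to a single bond. The six reacting atoms are N8, C2, C3, C5, C4 and C6. In the calculation they form a ring of six atoms at the transition state, and its shape is a boat.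

The drawings leave several things open. How high is the climb? Where along the path does the transition state lie? Do the bonds change in one go, or is there a pause on the way? And how do the forming bond and the breaking bond stand at chosen points of the path?

Two conventions are needed for what comes next. On the bonding side, the bond orders are of Wiberg's kind, in the IAO basis and the charges are IAO charges. On the energy side, what follows is electronic energy at B3LYP-D3(BJ)/def2-SVP in the gas phase wherever nothing else is named, with each barrier counted from the minimum at the reactant end of the path.

The shape of the path comes up at once, and along the path the bonds change in one stage. As to the place of the top, the transition state lies at 47% of the stretch of the path in which the bonds change, and judged by how far the bond changes have come, the transition state is central.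

Now the height. The optimised saddle point stands for a 35.0 kcal/mol barrier in electronic energy above the minimum at the reactant end of the path at B3LYP-D3(BJ)/def2-SVP in the gas phase. A single-point energy on the same geometry yields a 39.4 kcal/mol barrier in electronic energy above the minimum at the reactant end of the path at ωB97M-V/def2-TZVP//B3LYP-D3(BJ)/def2-SVP in the gas phase.

With the top located, the two bonds that matter can be looked at one by one. For the breaking bond, N8-C6 is half changed at 47% of the stretch of the path in which the bonds change. For the forming bond, C3-C5 is half changed at 51% of that stretch.

The second of these places is worth a look at the molecule itself, with an eye on the two distances across the ring and on the energy. The computed path shows that 51% into the stretch of the path in which the bonds change, the electronic energy at B3LYP-D3(BJ)/def2-SVP in the gas phase stands at 34.7 kcal/mol above the minimum at the reactant end of the path; C3-C5 is 2.10 Å long (bond order 0.50), N8-C6 is 1.99 Å long (0.43).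

What remains is the product end of the stretch. The things to check there are how long the new carbon-carbon link is, how wide the gap between nitrogen and its former allyl carbon is, and where the energy stands. In the calculation, 98% into that stretch the energy stands at 10.2 kcal/mol; C3-C5 is 1.60 Å long (bond order 0.94), N8-C6 is 2.46 Å long (0.05).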